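We take the two partners as drawn. In `CC/[CH:5]=[N+:4](\C)[CH2-:7]` C5 carries an ethyl group and one hydrogen, N4 carries a methyl group and a formal positive charge, and C7 is a methylene end with a formal negative charge. In `N#CC[C:1]#[CH:2]` C2 is the terminal alkyne carbon with its hydrogen, and C1 carries a methylene group that bears the cyano group.

On the board the whole step is `CC/[CH:5]=[N+:4](\C)[CH2-:7].N#CC[C:1]#[CH:2]>>CC[C@H:5]1[N:4](C)[CH2:7][CH:2]=[C:1]1CC#N`. The step drawn here, read from left to right, is a 1,3-dipolar cycloaddition of an azomethine ylide to an alkyne.

Two bonds form, C5-C1 and C7-C2. C5 and C7 both sit on N4, and C1 and C2 sit next to each other, so a bond from each end of the chain C5, N4, C7 to one alkyne carbon closes a ring. C5-C1 joins the carbon with the ethyl group to the carbon with the cyano-bearing methylene group. C7-C2 joins the methylene end to the terminal carbon. C5-N4 drops to a single bond, and C1-C2 is drawn triple on the left and double on the right.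

The drawn product `CC[C@@H:5]1[C:1](CC#N)=[CH:2][CH2:7][N:4]1C` has a ring of five atoms, running C5, N4, C7, C2, C1 and back to C5. The ethyl group and the cyano group are drawn unchanged. C5 is a stereocentre there, with its hydrogen, the ethyl group, N4 and C1 around it. The drawing leaves open how high the climb is and where the transition state lies.

Two conventions come in as we walk the path. What follows is electronic energy at B3LYP-D3(BJ)/def2-SVP in the gas phase, with each barrier counted from the complex of the two partners, wherever nothing else is named. The bond orders are of Wiberg's kind, in the IAO basis.

We look at the gaps C5-C1 and C7-C2: at 1% of the stretch of the path in which the bonds change, the electronic energy at B3LYP-D3(BJ)/def2-SVP in the gas phase is 0.8 kcal/mol above the complex of the two partners, with C5-C1 at 2.80 Å (bond order 0.08), C7-C2 at 2.78 Å (0.09).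

Where on the path does the transition state lie? The transition state comes at 17% of the stretch of the path in which the bonds change.

How high does the transition state stand? The calculation gives a barrier of 1.4 kcal/mol above the complex of the two partners, in electronic energy at B3LYP-D3(BJ)/def2-SVP in the gas phase. Beside it stands a barrier of 1.9 kcal/mol above the complex of the two partners, in electronic energy at ωB97M-V/def2-TZVP//B3LYP-D3(BJ)/def2-SVP in the gas phase.

How far have the forming bonds come at the transition state? The two forming bonds have made 13% of their change in bond order at the transition state, on average: by that measure (under 40% early, over 60% late) it is early; where it lies on the way, in per cent of the stretch, is another measure.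

The path has a single stage.

We look again at the gaps C5-C1 and C7-C2: at 97% of the stretch of the path in which the bonds change, the electronic energy at B3LYP-D3(BJ)/def2-SVP in the gas phase is 62.9 kcal/mol below the complex of the two partners, with C5-C1 at 1.74 Å (bond order 0.89), C7-C2 at 1.57 Å (0.97).

The path goes on beyond the point at 97% of that stretch: the energy there is still 15.6 kcal/mol above the minimum at the product end of the path. The calculation puts the whole step at a reaction energy that comes to -78.5 kcal/mol between the minima at the two ends of the path, in electronic energy at B3LYP-D3(BJ)/def2-SVP in the gas phase.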